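What the forecaster could see was a drawing and a few settings: the two structures, the bonds that change, the level and the medium. It saw no energy, no length and no bond order from the calculation. Written out with labels, the step is `[N-:5]=[N+:8]=[N-:1].C[N+:6](C)(C)[CH2:2]c1ccc(F)cc1>>Fc1ccc([CH2:2][N:5]=[N+:8]=[N-:1])cc1.C[N:6](C)C`.

The step drawn here, read from left to right, is a bimolecular nucleophilic substitution at an onium salt by an anion.

Partner A is `[N-:5]=[N+:8]=[N-:1]`, which bears N1, N5 and N8, and partner B is `C[N+:6](C)(C)[CH2:2]c1ccc(F)cc1`, which bears C2 and N6. N5 and N1 are the two end nitrogens of partner A, with N8 in the middle. In partner B, C2 is a methylene carbon that joins the fluorinated ring to N6, and N6 carries three methyl groups and the positive charge. On the right of the arrow N5 is bonded to C2, the chain of three nitrogens stays whole, and N6 has left as a neutral amine. So N5-C2 forms and C2-N6 breaks, and an anion and a cation become two neutral molecules.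

From these structures the forecaster reasoned that azide would attack C2 from the back. It expected azide to be a good nucleophile. It also expected the ring beside C2 to spread the charge in the transition state. The forecaster judged the amine a decent leaving group but no excellent one, and it guessed a barrier above that of a typical halide displacement. The forecaster pictured N5-C2 and C2-N6 stretched to one common length at the transition state. It reasoned that loss of a neutral amine from a cationic centre would favour a symmetric arrangement. The forecaster concluded that the transition state would sit centrally between reactant and product.

Now to the calculation, which locates a saddle point with a single imaginary frequency of 399i cm-1. Start with the bond that has to be made. Its destination in the product is an N5-C2 distance of 1.49 Å at the product end of the path. On the way there, the optimised structure has an N5-C2 distance of 2.11 Å at the transition state. The forecast of 2.10 Å for N5-C2 was 0.01 Å too short, which counts as a hit.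

Next comes the bond that has to go. It starts out as a C2-N6 distance of 1.53 Å at the reactant end of the path. At the saddle point the structure has a C2-N6 distance of 2.29 Å at the transition state. The forecast of 2.10 Å for C2-N6 was 0.19 Å too short. Setting the two side by side, N5-C2 at the transition state, 2.11 Å, is shorter than C2-N6, 2.29 Å. The three atoms at the centre of the substitution stand at an angle N5-C2-N6 of 162° at the transition state.

Lengths alone leave open how much bonding is really there, and a chemist wants that before judging the shape of the saddle point. Charges are IAO charges and bond orders are Wiberg bond orders in the IAO basis, at B3LYP-D3(BJ)/ma-def2-SVP (with p functions on hydrogen). On that count the saddle point has a bond order of 0.34 for N5-C2 at the transition state and a bond order of 0.27 for C2-N6. N5-C2 has made 37% of its change in bond order, and C2-N6 has made 70% of its change in bond order. The two forming and breaking bonds have made 54% of their change in bond order on average. The blind forecast that the transition state would be central holds: this is a central transition state.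

The finer detail of the path is worth a look too. At the transition state, C2-N6 is further along than N5-C2, and along the path the bonds change in one stage. For the motion across the saddle point, N5-C2 makes up 56% of the stretching of the two forming and breaking bonds in the imaginary mode, and C2-N6 makes up 44% of the stretching of the two forming and breaking bonds in the imaginary mode. Inside the chain of three nitrogens the saddle point has a bond order of 1.80 for N5-N8 at the transition state and a bond order of 2.05 for N8-N1. The attacking nitrogen appears as N5 with a charge of -0.62 e at the reactant end of the path and N5 with a charge of -0.50 e at the transition state. The departing nitrogen appears as N6 with a charge of 0.08 e at the reactant end of the path and N6 with a charge of -0.14 e at the transition state.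

That leaves the energy, the number a synthetic chemist asks for in the end. The level is ωB97M-V/def2-TZVP//B3LYP-D3(BJ)/ma-def2-SVP (with p functions on hydrogen) in a conductor-like polarizable continuum model of acetonitrile, the energies are given in electronic energy and a barrier is counted from the separated molecules, unless something else is named; the geometries were optimised in that medium too. Getting the two partners into their saddle-point shapes is the bill to look at here: the electronic distortion energy of partner B at B3LYP-D3(BJ)/ma-def2-SVP (with p functions on hydrogen) in a conductor-like polarizable continuum model of acetonitrile, 34.2 kcal/mol, is larger than that of partner A, 0.4 kcal/mol. Against that bill stands an electronic interaction energy of -14.1 kcal/mol between the two distorted partners at the transition state at B3LYP-D3(BJ)/ma-def2-SVP (with p functions on hydrogen) in a conductor-like polarizable continuum model of acetonitrile. On the orbital side, the gap from the HOMO of partner B to the LUMO of partner A at B3LYP-D3(BJ)/ma-def2-SVP (with p functions on hydrogen), 8.7 eV, is larger than the gap from the HOMO of partner A to the LUMO of partner B at B3LYP-D3(BJ)/ma-def2-SVP (with p functions on hydrogen), 4.4 eV. For the step as a whole the calculation has a 3.4 kcal/mol reaction energy at ωB97M-V/def2-TZVP//B3LYP-D3(BJ)/ma-def2-SVP (with p functions on hydrogen) in a conductor-like polarizable continuum model of acetonitrile, in electronic energy, between the separate, relaxed molecules of the two sides.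

Two figures remain for the climb itself. The first is a 20.6 kcal/mol barrier at B3LYP-D3(BJ)/ma-def2-SVP (with p functions on hydrogen) in a conductor-like polarizable continuum model of acetonitrile, in electronic energy, above the separated molecules. The second is a 25.3 kcal/mol barrier at ωB97M-V/def2-TZVP//B3LYP-D3(BJ)/ma-def2-SVP (with p functions on hydrogen) in a conductor-like polarizable continuum model of acetonitrile, in electronic energy, above the separated molecules. The blind forecast of 20.0 kcal/mol for the barrier in electronic energy above the separated molecules at ωB97M-V/def2-TZVP//B3LYP-D3(BJ)/ma-def2-SVP (with p functions on hydrogen) in a conductor-like polarizable continuum model of acetonitrile was 5.3 kcal/mol too low.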